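`Oc1ccc(/[CH:9]=[CH:6]/[CH2:5][O:2][CH:7]=[CH2:8])cc1`

The ring to watch has six atoms: O2, C5, C6, C9, C8 and C7, in that order, and at the transition state they close up into a boat. Every bond change in this step sits on that ring.

The reactant is `C=COC/C=C/c1ccc(O)cc1`, with labels `Oc1ccc(/[CH:9]=[CH:6]/[CH2:5][O:2][CH:7]=[CH2:8])cc1`. Reading along the chain from the arene: C9 carries the aryl group and is double-bonded to C6; C6 is bonded to the methylene carbon C5; C5 is bonded to the ether oxygen O2; O2 is bonded to C7; C7 is double-bonded to the terminal methylene carbon C8. So this is one open chain of six atoms with an alkene at each end and the ether oxygen in the middle section. The double bond between C9 and C6 is drawn trans, with the aryl group and C5 on opposite sides.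

Substituents, for the record: the para-hydroxyphenyl group on C9 is the only group on the reacting atoms apart from hydrogens. C9, C6 and C7 have one hydrogen each; C5 and C8 have two each. The hydroxy group sits on the arene carbon para to C9, outside the reacting ring.

What happens: C8-C9 forms, joining the two ends of the chain, and O2-C5 breaks. C7-O2 rises to a double bond and C5-C6 rises to a double bond, while C8-C7 drops to a single bond and C6-C9 drops to a single bond.

The product is `C=C[C@@H](CC=O)c1ccc(O)cc1`, with labels `Oc1ccc([C@H:9]([CH2:8][CH:7]=[O:2])[CH:6]=[CH2:5])cc1`. It is an aldehyde: C7 keeps its hydrogen and O2 is now the carbonyl oxygen. C8 is a methylene link between C7 and C9. C6 and C5 make up a terminal vinyl group on C9. C9 still holds the para-hydroxyphenyl group and its hydrogen, and it is now a stereocentre, drawn as one enantiomer. The hydroxy group stays where it was on the arene.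

A card of this reaction's class is counted over 54 reactions that we have computed ourselves, each with a path that joins its two ends; each is, as drawn, a Claisen-type [3,3]-sigmatropic rearrangement of an allyl vinyl or allyl aryl ether, sulfide or amine; all of them are computed here along the path that passes through a boat-shaped saddle point, start from a 6-substituted allyl vinyl ether, and vary in the (E) group on the end carbon of the allyl part. The level is ωB97M-V/def2-TZVP//B3LYP-D3(BJ)/def2-SVP in the gas phase, the energies are electronic, and a barrier counts from the minimum at the reactant end of the path. On the card the middle eight tenths of the barriers run from 35.6 kcal/mol to 38.0 kcal/mol, around a median of 37.1 kcal/mol. The card's test on itself: each member is left out in turn and given the median of the others; the mean absolute error is 0.7 kcal/mol, and 93% of the estimates lie within two kcal/mol. Made without this reaction, the estimate is 37.1 kcal/mol. The calculation gives a barrier of 36.8 kcal/mol. Against the card's middle eight tenths this barrier lies inside the span. The estimate is 0.3 kcal/mol too high; this miss is smaller than the card's mean error, 0.7 kcal/mol. At the saddle point, C8-C9: between 2.40 Å and 2.48 Å in eight of ten of the card's reactions, 2.45 Å by the card's estimate, 2.49 Å in the calculation; O2-C5: between 1.98 Å and 2.08 Å in eight of ten of the card's reactions, 2.03 Å by the card's estimate, 2.08 Å in the calculation. The saddle point is central, judged by how far the bond changes have come.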